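Student: How high is the barrier for splitting this lactone, and how does the number depend on the level that is named with it?

Tutor: Begin with the bonds. In `O=[C:3]1[CH2:7]/[C:9](=C\c2ncco2)[O:8]1` two ring bonds have to go: C7-C3 breaks and O8-C9 breaks. The ring as drawn has four members, namely C3, C7, C9 and O8, and the two bonds that go lie across from each other in it. The other two ring bonds stay and change their order. C7-C9 rises to a double bond, and C3-O8 rises to a double bond. Now follow the fragments apart. C3 already carries a carbonyl oxygen outside the ring, so with O8 it leaves as `O=C=O`. C9 already has a double bond to the carbon that bears the oxazole ring, so with its new double bond to the methylene carbon C7 it becomes the middle carbon of the allene `C=C=Cc1ncco1`. The whole step is `O=[C:3]1[CH2:7]/[C:9](=C\c2ncco2)[O:8]1>>O=[C:3]=[O:8].C(c1ncco1)=[C:9]=[CH2:7]`.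

That much the structures tell. Two questions stay open. How high does the saddle point stand above the lactone? And where do the two fragments end up in energy against it?

Before any energy, the convention: unless something else is named, an energy here is an electronic energy at B3LYP-D3(BJ)/def2-SVP in the gas phase, and a barrier is counted from the reactant at its lowest located minimum. The saddle point and the minima on both sides were optimised there, and every other level is a single point on those geometries.

For the climb itself, the optimisation yields a barrier of 53.3 kcal/mol in electronic energy above the reactant at its lowest located minimum at B3LYP-D3(BJ)/def2-SVP in the gas phase. For the two separated products, the same calculation finds a reaction energy of 3.4 kcal/mol in electronic energy between the separate, relaxed molecules of the two sides at B3LYP-D3(BJ)/def2-SVP in the gas phase.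

Now turn to the nearest neighbour by name. That leaves a barrier of 53.5 kcal/mol in electronic energy above the reactant at its lowest located minimum at B3LYP/def2-SVP//B3LYP-D3(BJ)/def2-SVP in the gas phase. Between these two, at B3LYP-D3(BJ)/def2-SVP, in electronic energy, the D3(BJ) dispersion term moves the barrier, counted from the reactant at its lowest located minimum, by 0.1 kcal/mol, which counts as about the same. The fragments then come out with a reaction energy of 0.1 kcal/mol in electronic energy between the separate, relaxed molecules of the two sides at B3LYP/def2-SVP//B3LYP-D3(BJ)/def2-SVP in the gas phase.

Next comes a level of another name. Here the climb is a barrier of 56.0 kcal/mol in electronic energy above the reactant at its lowest located minimum at ωB97X-D/6-311+G(d,p)//B3LYP-D3(BJ)/def2-SVP in the gas phase. Set against the geometry's own level, in electronic energy in the gas phase, the change from B3LYP-D3(BJ)/def2-SVP to ωB97X-D/6-311+G(d,p)//B3LYP-D3(BJ)/def2-SVP raises the barrier, counted from the reactant at its lowest located minimum, by 2.7 kcal/mol. For the products it returns a reaction energy of 2.1 kcal/mol in electronic energy between the separate, relaxed molecules of the two sides at ωB97X-D/6-311+G(d,p)//B3LYP-D3(BJ)/def2-SVP in the gas phase.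

The remaining level has a barrier of 56.7 kcal/mol in electronic energy above the reactant at its lowest located minimum at ωB97M-V/def2-TZVP//B3LYP-D3(BJ)/def2-SVP in the gas phase. Its products stand at a reaction energy of 3.5 kcal/mol in electronic energy between the separate, relaxed molecules of the two sides at ωB97M-V/def2-TZVP//B3LYP-D3(BJ)/def2-SVP in the gas phase. As for the shift, in electronic energy in the gas phase, the change from B3LYP-D3(BJ)/def2-SVP to ωB97M-V/def2-TZVP//B3LYP-D3(BJ)/def2-SVP raises the barrier, counted from the reactant at its lowest located minimum, by 3.4 kcal/mol.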